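`O=c1o[cH:9][cH:8][cH:2][c:1]1C(F)(F)F.FC(F)(F)[C:3]#[CH:7]`

The pyrone ring is six-membered and holds one oxygen atom. A trifluoromethyl group sits on C1, which is also bonded to the ring's carbonyl carbon. At the other end of the reacting stretch, C9 carries a hydrogen and is bonded to the ring oxygen. Between these two atoms lie C2 and C8, each with one hydrogen. In the alkyne, C3 bears the second trifluoromethyl group and C7 is the terminal carbon with its hydrogen. The step is written `O=c1o[cH:9][cH:8][cH:2][c:1]1C(F)(F)F.FC(F)(F)[C:3]#[CH:7]>>O=C1O[C@H:9]2[CH:8]=[CH:2][C@:1]1(C(F)(F)F)[CH:7]=[C:3]2C(F)(F)F`. The step drawn here, read from left to right, is a Diels-Alder reaction of a 2-pyrone with an alkyne. Two bonds form, C1-C7 and C9-C3. C1-C2 and C8-C9 drop to single bonds, C2-C8 rises to a double bond, and C7-C3 is drawn as a triple bond on the left and a double bond on the right. In the product, C1 and C9 are the two bridgehead carbons, linked through the carbonyl carbon and ring oxygen, through C2 and C8, and through C7 and C3.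

How high is the saddle point on this path? From which starting point is that height counted, and how does the number change with the method and the surrounding medium? Where does the step end in energy?

Energies are given in electronic energy at ωB97M-V/def2-TZVP//B3LYP-D3(BJ)/def2-SVP in the gas phase, unless something else is named, and a barrier is counted from the separated molecules. For this saddle point the calculation finds a barrier in electronic energy above the separated molecules at ωB97M-V/def2-TZVP//B3LYP-D3(BJ)/def2-SVP in the gas phase that comes to 18.9 kcal/mol. The two molecules also form a complex at the reactant end of the path. That starting point yields a barrier in electronic energy above the complex of the two partners at ωB97M-V/def2-TZVP//B3LYP-D3(BJ)/def2-SVP in the gas phase that comes to 25.0 kcal/mol. For the gap between the two zeros, counted from the complex of the two partners the barrier in electronic energy at B3LYP-D3(BJ)/def2-SVP in the gas phase is 8.5 kcal/mol higher than counted from the separated molecules. One caution: in a basis of this size each partner borrows the other's basis functions once the two are close, which lowers the complex and the transition state by a few kcal/mol against the separated molecules (basis-set superposition).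

The next variable is the method. Keeping the structures of the saddle point and of the minima on both sides as B3LYP-D3(BJ)/def2-SVP gave them, the barrier in electronic energy above the separated molecules in the gas phase is 14.3 kcal/mol at B3LYP-D3(BJ)/def2-SVP, 17.0 kcal/mol at M06-2X/6-311+G(d,p), 11.8 kcal/mol at PBE0-D3(BJ)/def2-SVP, 17.7 kcal/mol at ωB97X-D/def2-SVP and 18.9 kcal/mol at ωB97M-V/def2-TZVP. Taking the entries in turn, set against B3LYP-D3(BJ)/def2-SVP, M06-2X/6-311+G(d,p)//B3LYP-D3(BJ)/def2-SVP raises the barrier, counted from the separated molecules, by 2.7 kcal/mol, both in electronic energy in the gas phase. The next comparison runs the same way: set against B3LYP-D3(BJ)/def2-SVP, ωB97X-D/def2-SVP//B3LYP-D3(BJ)/def2-SVP raises the barrier, counted from the separated molecules, by 3.4 kcal/mol, both in electronic energy in the gas phase. The remaining functional has a shift of the other sign: set against B3LYP-D3(BJ)/def2-SVP, PBE0-D3(BJ)/def2-SVP//B3LYP-D3(BJ)/def2-SVP lowers the barrier, counted from the separated molecules, by 2.5 kcal/mol, both in electronic energy in the gas phase.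

Last comes the surrounding medium, with two continuum models for each of two solvents. For the first solvent, going from the gas phase to a conductor-like polarizable continuum model of acetonitrile at B3LYP-D3(BJ)/def2-SVP, in electronic energy, raises the barrier, counted from the separated molecules, by 2.2 kcal/mol. With its second model, going from the gas phase to the SMD (solvation model based on density) continuum model of acetonitrile at B3LYP-D3(BJ)/def2-SVP, in electronic energy, raises the barrier, counted from the separated molecules, by 1.4 kcal/mol. The other solvent comes next: going from the gas phase to a conductor-like polarizable continuum model of toluene at B3LYP-D3(BJ)/def2-SVP, in electronic energy, raises the barrier, counted from the separated molecules, by 1.1 kcal/mol. With its second model, going from the gas phase to the SMD (solvation model based on density) continuum model of toluene at B3LYP-D3(BJ)/def2-SVP, in electronic energy, moves the barrier, counted from the separated molecules, by 0.9 kcal/mol, which counts as about the same.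

That leaves the end of the path, at the product. The step shows a reaction energy of -39.7 kcal/mol in electronic energy between the minima at the two ends of the path at ωB97M-V/def2-TZVP//B3LYP-D3(BJ)/def2-SVP in the gas phase. The calculation also finds a reaction energy of -35.4 kcal/mol in electronic energy between the minima at the two ends of the path at B3LYP-D3(BJ)/def2-SVP in the gas phase.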